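The reaction as drawn is `c1cc(ccc1F)/[N:9]=[CH:7]\c1nn(-c2ccccc2)nc1.[C:11]([C@@H]1CCC[N:1]1[C:3]1=[CH:10]COCC1)([OH:4])=O>>c1ccc(cc1)-n1nc([C@H:7]([NH:9]c2ccc(F)cc2)[C@H:10]2/[C:3](CCOC2)=[N+:1]2\CCC[C@H]2[C:11](=O)[O-:4])cn1`. C7 bears the triazole ring and a hydrogen, and a double bond joins it to N9, which bears the fluorophenyl ring. In the pyranone proline enamine, C10 is a ring carbon with a double bond to C3, and C3 is bonded to N1 of the proline ring. The acid group on that ring holds H4 on O4, with C11 as its carbonyl carbon. The drawing shows an addition of a proline enamine to an imine.

In the product C7-C10 is a new bond and N9-H4 is a new bond, while H4-O4 is lost. C3-C10 drops to a single bond, N9-C7 drops to a single bond and N1-C3 turns into a double bond. O4-C11 gains double-bond character. The product bears a positive charge on N1 and a negative charge on the carboxylate group.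

The forecaster reasoned that contact between the acid and the imine would bind the two partners strongly. It expected an intrinsic climb from that bound pair. The saddle point should then stand above the separate molecules by the difference between the two. One would expect the new carbon-carbon bond and the new bond from nitrogen to hydrogen to bring a gain. The forecaster thought that the separated charges of the product would offset much of that gain. It concluded that attraction between those charges should keep the step downhill.

Counting starts at the separate molecules, in gas-phase electronic energy, unless said otherwise. A neural network potential named OrbMol v2 produced geometries and energies. Electronic energy comes first. The computation finds a barrier of 5.9 kcal/mol in electronic energy above the separate molecules for the saddle point. The blind forecast of 3.0 kcal/mol for the barrier in electronic energy above the isolated molecules came out 2.9 kcal/mol too low. The path was traced from a single starting conformer.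

The next kind of energy is free energy. The treatment after Grimme places each vibration's entropy between that of a harmonic oscillator and that of a free rotor, closer to the rotor the softer the vibration, while zero-point energy and enthalpy remain harmonic. On the scale of free energy (298 K, 1 atm, low modes after Grimme), the barrier from the separate molecules lies 13.5 kcal/mol higher than in electronic energy. Counted in free energy, the saddle point carries a barrier of 19.4 kcal/mol in free energy above the isolated molecules.

The two partners bound to each other offer a second zero. From the complex of the two partners the electronic barrier is 12.5 kcal/mol higher than from the separate molecules. That count comes to a barrier of 18.4 kcal/mol in electronic energy above the partners' complex. In free energy it comes to a barrier of 16.8 kcal/mol in free energy above the two partners' complex.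

Now the product. This step has a reaction energy of -16.1 kcal/mol in electronic energy between the separated, relaxed molecules of both sides. The blind guess of -12.0 kcal/mol for the reaction energy in electronic energy between the separated, relaxed molecules of the two sides turned out 4.1 kcal/mol too high. The step also has a reaction energy of -3.6 kcal/mol in electronic energy from one end of the path to the other (counted from the reactants' complex, not from the separate molecules). The potential approximates ωB97M-V with def2-TZVPD. To agree with DFT on similar steps, the energy of the saddle point was lowered by three tenths of a kcal/mol.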